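`C[C:9](=[O:2])[CH:10]=[C:3]=[O:4].FC(F)(F)[C:6]#[CH:8]>>C[c:9]1[o:2][c:6](C(F)(F)F)[cH:8][c:3](=[O:4])[cH:10]1`

`C[C:9](=[O:2])[CH:10]=[C:3]=[O:4].CS[C:6]#[CH:8]>>CS[c:6]1[o:2][c:9](C)[cH:10][c:3](=[O:4])[cH:8]1`

One class holds both reactions shown: taken from left to right as drawn, either one is a [4+2] cycloaddition of an alpha-oxoketene with an alkyne to a 4H-pyran-4-one.

The trifluoromethyl member and the methylthio member have the same alpha-oxoketene, `C[C:9](=[O:2])[CH:10]=[C:3]=[O:4]`, on their left-hand sides. In it, C9 carries a methyl group and the carbonyl oxygen O2, and C10 links C9 to the ketene carbon C3. Beside it stands a terminal alkyne, `[CH:8]#[C:6]C(F)(F)F` in the trifluoromethyl member and `[CH:8]#[C:6]SC` in the methylthio member; C6 and C8 share its triple bond, and C8 carries the hydrogen. Each right-hand side is one molecule with a six-membered ring of five carbons and one oxygen: `C[c:9]1[cH:10][c:3](=[O:4])[cH:8][c:6](C(F)(F)F)[o:2]1` for the trifluoromethyl member, `CS[c:6]1[cH:8][c:3](=[O:4])[cH:10][c:9](C)[o:2]1` for the methylthio member. In both members, two bonds form, O2-C6 and C3-C8, and they close the ring through O2, C9, C10, C3, C8 and C6. No link between atoms is lost. As drawn, C9-C10 rises to a double bond, O2-C9 and C10-C3 each drop to a single bond, and C6-C8 is a double bond in the ring. The one group changed is the one on C6: a trifluoromethyl group in one member, a methylthio group, bound through its sulfur, in the other. On both sides it stands directly on C6, an atom of the new bond O2-C6, and next to C8, an atom of the new bond C3-C8.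

Lower means more negative or less positive, and a lower member is named only where the two differ by more than 1.0 kcal/mol; the structures of reactants and products were optimised once, at B3LYP-D3(BJ)/def2-SVP, and both levels use them; either member's reaction energy is a difference between the separate, relaxed molecules of the two sides: right-hand side less left-hand side; the four reaction energies are electronic energies, computed for the gas phase.

Taken at B3LYP-D3(BJ)/def2-SVP, the reaction energy is -66.6 kcal/mol in the trifluoromethyl member's case and -63.6 kcal/mol in the methylthio member's, so that the trifluoromethyl member lies 3.0 kcal/mol lower.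

At B3LYP-D3(BJ)/def2-TZVP the trifluoromethyl member shows a reaction energy of -58.4 kcal/mol, the methylthio member one of -55.3 kcal/mol; the two differ by 3.1 kcal/mol, with the trifluoromethyl member the lower.

Run the methylthio member's reaction forwards and the trifluoromethyl member's backwards, on paper: the energy of that exchange is the methylthio member's reaction energy less the trifluoromethyl member's.

Putting B3LYP-D3(BJ)/def2-TZVP in place of B3LYP-D3(BJ)/def2-SVP shifts the trifluoromethyl member's reaction energy by +8.2 kcal/mol and the methylthio member's by +8.3 kcal/mol; the difference between the two changes by 0.1 kcal/mol, from +3.0 kcal/mol to +3.1 kcal/mol.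

Within the class (333 counted pairs from 229 reactions), a pair's difference changes by a median of 0.3 kcal/mol, against 7.8 kcal/mol for a reaction energy alone, both as sizes; in eight pairs out of ten the change is 0.7 kcal/mol or less; a lower member can be named at B3LYP-D3(BJ)/def2-SVP in 217 pairs: at B3LYP-D3(BJ)/def2-TZVP the same member is lower in 210, the other in none, and the call is too close in 7; this pair is part of that count.

In the case of one more pair from this class, estimate the difference at B3LYP-D3(BJ)/def2-TZVP by the one at B3LYP-D3(BJ)/def2-SVP; eight times out of ten the two lie within 0.7 kcal/mol; in 210 of the 217 ranked pairs the lower member stays the same; the 0.3 kcal/mol of a difference compares with 7.8 kcal/mol for a reaction energy on its own: at least double; the counts compare one setting with the other and give no verdict on either level.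

This pair: a change of 0.1 kcal/mol in the difference, within the 0.7 kcal/mol that covers eight pairs in ten; at B3LYP-D3(BJ)/def2-SVP as at B3LYP-D3(BJ)/def2-TZVP, the lower reaction energy belongs to the trifluoromethyl member.

How often such an estimate holds was counted on some computed cases of the class; for further cases it may hold less often.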